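Read as drawn, `C[Si](C)(C)C[C:7]1=[CH:2][CH2:4][N:8]=[N:6][C@@H:1]1C>>C[Si](C)(C)C/[C:7](=[CH:1]\C)[CH:2]=[CH2:4].[N:6]#[N:8]` places a methyl group on C1 and a trimethylsilylmethyl group on C7, while C4 is a methylene carbon bonded to N8. The left-hand ring has six members, two of them nitrogen. C1 is bonded to N6, C7 carries a double bond to C2, and the two nitrogen atoms are joined by a double bond.

The step drawn here, read from left to right, is a retro-Diels-Alder loss of dinitrogen from a 3,6-dihydropyridazine to a diene.

C1-N6 and C4-N8 break, and N6 and N8 leave as dinitrogen. C7-C2 drops to a single bond, while C1-C7 and C2-C4 each rise to a double bond and N6-N8 rises to a triple bond. All of this passes through one saddle point. How high does that saddle point lie? How does the figure shift with the kind of energy quoted, and with the point from which the count begins?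

Unless something else is named, an energy here is an electronic energy at ωB97M-V/def2-TZVP on geometries from B3LYP-D3(BJ)/def2-SVP in the gas phase, and a barrier is counted from the reactant at its lowest located minimum. On this convention the calculation finds a barrier in electronic energy above the reactant at its lowest located minimum at ωB97M-V/def2-TZVP//B3LYP-D3(BJ)/def2-SVP in the gas phase that comes to 12.2 kcal/mol.

Zero-point energy is the vibrational energy that a molecule retains even at absolute zero. With that term included, the step has a barrier in electronic energy with zero-point energy above the reactant at its lowest located minimum at ωB97M-V/def2-TZVP//B3LYP-D3(BJ)/def2-SVP in the gas phase that comes to 10.5 kcal/mol. Enthalpy gives a barrier in enthalpy above the reactant at its lowest located minimum at ωB97M-V/def2-TZVP//B3LYP-D3(BJ)/def2-SVP in the gas phase that comes to 10.5 kcal/mol. Passing to free energy, the calculation arrives at a barrier in free energy (harmonic, 1 atm) above the reactant at its lowest located minimum at ωB97M-V/def2-TZVP//B3LYP-D3(BJ)/def2-SVP in the gas phase that comes to 10.7 kcal/mol. The treatment of low modes after Grimme yields a barrier in free energy (low modes after Grimme, 1 atm) above the reactant at its lowest located minimum at ωB97M-V/def2-TZVP//B3LYP-D3(BJ)/def2-SVP in the gas phase that comes to 10.5 kcal/mol. The standard state comes next, and the harmonic treatment carries a barrier in free energy (harmonic, 1 M) above the reactant at its lowest located minimum at ωB97M-V/def2-TZVP//B3LYP-D3(BJ)/def2-SVP in the gas phase that comes to 10.7 kcal/mol. The low modes after Grimme carry a barrier in free energy (low modes after Grimme, 1 M) above the reactant at its lowest located minimum at ωB97M-V/def2-TZVP//B3LYP-D3(BJ)/def2-SVP in the gas phase that comes to 10.5 kcal/mol.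

From where, then, is the barrier counted? Each figure so far names its own zero. A further starting point stands on the path itself, and from it the calculation reports a barrier in electronic energy above the minimum at the reactant end of the path at ωB97M-V/def2-TZVP//B3LYP-D3(BJ)/def2-SVP in the gas phase that comes to 12.0 kcal/mol.

The step ends with a -35.0 kcal/mol reaction energy in electronic energy between the minima at the two ends of the path at ωB97M-V/def2-TZVP//B3LYP-D3(BJ)/def2-SVP in the gas phase. It also carries a -31.6 kcal/mol reaction energy in electronic energy between the minima at the two ends of the path at B3LYP-D3(BJ)/def2-SVP in the gas phase.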